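In `CC(=O)O[C:1]1=[CH:9][C:4](=O)[C@H:3]1C#N>>CC(=O)O/[C:1]([CH:9]=[C:4]=O)=[CH:3]/C#N` four bonds count: C4-C3, C4-C9, C1-C3 and C9-C1. C4-C3 breaks, and it is the one bond in the drawing that goes away altogether. C4-C9 rises to a double bond. C1-C3 rises to a double bond as well. C9-C1 drops to a single bond. No bond forms between atoms that were apart, and the other three changes are changes of order along the chain that stays.

The starting material `CC(=O)O[C:1]1=[CH:9][C:4](=O)[C@H:3]1C#N` is a cyclobutenone, a four-membered ring of carbons. Walk round it. C1 carries the acetoxy group through its oxygen and is double-bonded to C9. C9 carries one hydrogen and is joined to the carbonyl carbon C4. C4 is joined to C3. C3 carries the cyano group and one hydrogen and is bonded back to C1. C3 is the ring's only saturated carbon and the one stereocentre in the drawing.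

The product `CC(=O)O/[C:1]([CH:9]=[C:4]=O)=[CH:3]/C#N` is an open chain made of the same atoms, so reactant and product are isomers. This is one molecule coming apart at one place, and no partner, acid or base appears in the drawing. In the open chain C4 holds C9 by a double bond and keeps its oxygen by a double bond, which makes C4 the middle carbon of a ketene. C9 still has its hydrogen and now stands between C1 and C4. The stereocentre at C3 is gone: C3 is a double-bonded carbon carrying its hydrogen and its cyano group, and as drawn the acetoxy group on C1 and the cyano group on C3 stand on opposite sides of that double bond.

Count the electron pairs among C1, C3, C4 and C9: five in the reactant, five in the open chain. The acetoxy group and the cyano group come through untouched. What does it take in energy to open this ring?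

No structure was relaxed in a solvent: each number there rests on single points at the gas-phase geometries and is set against the gas phase; energies are electronic, at B3LYP-D3(BJ)/def2-SVP, the barrier counted from the minimum at the reactant end of the path; 0.5 kcal/mol or less counts as about the same. The ring opening of this cyclobutenone has a barrier of 18.9 kcal/mol in the gas phase. The conductor-like model raises the barrier by 0.3 kcal/mol in acetonitrile and raises it by 0.2 kcal/mol in toluene: both count as about the same as in the gas phase. SMD raises the barrier by 0.7 kcal/mol in acetonitrile and raises it by 0.7 kcal/mol in toluene. For each solvent the two continuum models, the conductor-like one and SMD, give barriers within 0.5 kcal/mol of each other. The charges are IAO charges. The labelled atoms are the four carbons C1, C3, C4 and C9 of the drawn ring, and the bonds changing at them are C4-C3, which breaks, C4-C9 and C1-C3, which rise to double bonds, and C9-C1, which drops to a single bond. At the transition state the labelled atoms bear 0.25 e more charge, signs aside, than at the reactant end of the path. Take the 2,962 steps computed alike whose labelled atoms bear over 0.10 e more charge, signs aside, at the transition state: in every 100 of them acetonitrile in the conductor-like model lowers the barrier in 71, leaves it about the same in 20 and raises it in 9; this step is among the 20 with about the same barrier; in SMD acetonitrile raises this step's barrier.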